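Which bonds change in the step `O=[c:1]1[o:8][c:9](-c2cccc(-c3cccnc3)c2)[n:2][s:4]1>>O=[C:1]=[O:8].c1cncc(-c2cccc([C:9]#[N+:2][S-:4])c2)c1`, and what barrier does the calculation give for it? The step drawn here, read from left to right, is a loss of carbon dioxide from a 1,3,4-oxathiazol-2-one to a nitrile sulfide.

Two bonds have to be broken, C9-O8 and S4-C1, and no bond between separate atoms has to be made; the other two changes are changes of bond order, at C9-N2 and at C1-O8. The reactant is a neutral five-membered ring of C1, O8, C9, N2 and S4. C1 is a carbonyl carbon: it bears an exocyclic oxygen and has O8 and S4 as ring neighbours. O8 links C1 to C9. C9 carries a double bond to N2 and the one substituent of the ring, a benzene ring. That benzene ring bears a pyridine ring at the meta position, and the pyridine ring is joined through the carbon meta to its nitrogen. N2 is bonded to S4 by a single bond, and S4 has no substituent beyond the ring. Neither of the two outer rings takes part in the bonds that change.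

Breaking C9-O8 and S4-C1 opens the five-membered ring at two places and splits it into two fragments. One fragment holds C1, O8 and the exocyclic oxygen: this is carbon dioxide, in which C1-O8 rises to a double bond and C1 bears two oxygens. The other fragment is the open chain of C9, N2 and S4, in which C9-N2 rises to a triple bond. C9 keeps its aryl substituent, N2 carries a formal positive charge, and S4, now terminal, carries a formal negative charge.

The geometries come from B3LYP-D3(BJ)/def2-SVP; the barriers, electronic energies in the gas phase, count from the reactant at its lowest located minimum. The barrier of this step: 34.2 kcal/mol at B3LYP-D3(BJ)/def2-SVP; 33.6 kcal/mol at B3LYP-D3(BJ)/def2-TZVP; the move, -0.6 kcal/mol. That move has a median of -0.6 kcal/mol in its class (97 steps computed alike) and runs from -0.8 kcal/mol to -0.3 kcal/mol in eight of ten: this step lies inside that span. For a next step of this class computed alike: add the class's median to the barrier at B3LYP-D3(BJ)/def2-SVP and allow for 0.3 kcal/mol: so near the sum came to the barrier at B3LYP-D3(BJ)/def2-TZVP in eight of ten or more of these steps. Tried on this step: 33.6 kcal/mol expected, 33.6 kcal/mol found at B3LYP-D3(BJ)/def2-TZVP: off by 0.0 kcal/mol, inside the allowance. On the same geometries the more reliable ωB97M-V/def2-TZVP gives this step a barrier of 42.0 kcal/mol.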